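The bonds to be made and broken stand in the drawing `Clc1ccccc1C[C:6]#[CH:1].C[B:7](Cl)[Cl:2]>>C[B:7](Cl)/[C:6](Cc1ccccc1Cl)=[CH:1]\[Cl:2]`: C6-B7 forms, C1-Cl2 forms, and B7-Cl2 breaks. As drawn, from left to right, this step is a haloboration of an alkyne, boron and the halogen adding to one side over four centres. Partner A is `[CH:1]#[C:6]Cc1ccccc1Cl`, which bears C1 and C6, and partner B is `C[B:7](Cl)[Cl:2]`, which bears Cl2 and B7. C6 carries the methylene group that links the triple bond to the chlorinated benzene ring, and C1 carries a hydrogen atom. B7 bears a methyl group and a further chlorine beside Cl2, and both of those stay on boron in the product. Cl2 leaves B7 and ends on C1, and B7 ends on C6, all in the same step.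

Several questions stand open. Do the three bonds change at one pace, or does one of them run ahead along the path? Where between reactant and product does the transition state lie? Which partner gives electrons, what does bending each partner cost, and how high is the climb?

The saddle point has C6-B7 at 1.69 Å and C1-Cl2 at 2.43 Å and B7-Cl2 at 1.97 Å at the transition state. For comparison, there is C6-B7 measuring 1.57 Å at the product end of the path and C1-Cl2 measuring 1.75 Å, and B7-Cl2 measuring 1.77 Å at the reactant end of the path. By bond order is meant the Wiberg bond order in the IAO basis, by charge the IAO charge, at B3LYP-D3(BJ)/def2-SVP. On that measure, C6-B7 has covered 69% of the way to its product bond order at the transition state, and C1-Cl2 has covered 26% of the way to its product bond order. B7-Cl2 has covered 37% of the way to its product bond order. As for the sequence, along the path C6-B7 changes before C1-Cl2, and along the path B7-Cl2 lags behind C6-B7. Along the path C1-Cl2 and B7-Cl2 change together. Placed on the whole path, the transition state is central, and the path runs in one stage.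

Which way does charge go? Partner A has given up 0.32 e of charge at the transition state. Beside that charge stands an orbital comparison: the gap from the HOMO of partner B to the LUMO of partner A at B3LYP-D3(BJ)/def2-SVP, 7.8 eV, is larger than the gap from the HOMO of partner A to the LUMO of partner B at B3LYP-D3(BJ)/def2-SVP, 5.7 eV.

The energies enter here: unless something else is named, an energy here is a free energy (low modes after Grimme, 1 M) at ωB97M-V/def2-TZVP on geometries from B3LYP-D3(BJ)/def2-SVP in the gas phase and a barrier is counted from the complex of the two partners. Bending each partner into its transition-state shape has a price, and in the calculation the electronic distortion energy of partner A at B3LYP-D3(BJ)/def2-SVP in the gas phase, 18.4 kcal/mol, is smaller than that of partner B, 28.2 kcal/mol. The climb itself, as computed, is a barrier that comes to 23.8 kcal/mol in free energy (low modes after Grimme, 1 M) above the complex of the two partners at ωB97M-V/def2-TZVP//B3LYP-D3(BJ)/def2-SVP in the gas phase. Beyond the saddle point the path reaches the product, and the step closes with a -6.0 kcal/mol reaction energy in free energy (low modes after Grimme, 1 M) between the minima at the two ends of the path at ωB97M-V/def2-TZVP//B3LYP-D3(BJ)/def2-SVP in the gas phase.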